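The forecaster could see the drawn structures, the list of changing bonds and what was being asked, and nothing of the calculation: not one computed number of any kind. So what do the structures offer? The reaction as drawn is `FC(F)[CH2:9][OH:3].C[N:7]=[CH2:1]>>FC(F)[CH:9]=[O:3].C[NH:7][CH3:1]`. As drawn, from left to right, this step is an uncatalysed transfer of two hydrogens from an alcohol to an imine. Here partner A is `[OH:3][CH2:9]C(F)F`, which bears H9, O3, H3 and C9, and partner B is `[CH2:1]=[N:7]C`, which bears C1 and N7. C9 carries the difluoromethyl group and the hydroxyl group, and N7 carries a methyl group and a double bond to C1. H9-C1 and H3-N7 form, while H9-C9 and O3-H3 break. C9-O3 rises to a double bond, and C1-N7 drops to a single bond.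

From these structures the forecaster pictured one concerted passage through a cyclic arrangement. It reasoned that H3 would move as a proton from O3 to N7, and that H9 would move as a hydride from C9 to C1. The forecaster argued that the difluoromethyl group should pull density out of H9-C9 and make the hydride harder to release. It also argued that the same group should make the hydroxyl proton more acidic, but that the proton transfer would gain little from this. The forecaster judged that the imine would accept a hydride with some reluctance, and that the methyl on N7 would dampen it further. It concluded that these effects should push the barrier upward, and it guessed one figure for that barrier. For the geometry, the forecaster expected the hydride to be the heavier lift and H9-C9 to be strongly stretched. It reasoned that the acidic oxygen should keep its grip on the proton (a mistaken premise, since greater acidity loosens that grip), and that O3-H3 would stretch only moderately. The forecaster pictured both transfers as comparably far done and the overall change as roughly thermoneutral, and it concluded that the transition state would be central.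

What has to be known to test all this? A saddle point, to begin with, and the calculated one has a single imaginary frequency of 848i cm-1. How far has C9 let go of H9? The calculated path runs from H9-C9 at 1.11 Å at the reactant end of the path to H9-C9 at 1.27 Å at the transition state. The forecast of 1.35 Å for H9-C9 turned out 0.08 Å too long, which counts as a hit. At C1 the calculation has H9-C1 at 1.56 Å, against H9-C1 at 1.12 Å at the product end of the path.

And the hydroxyl hydrogen? The path opens with O3-H3 at 0.99 Å at the reactant end of the path and comes to O3-H3 at 1.47 Å at the transition state. The forecast of 1.15 Å for O3-H3 turned out 0.32 Å too short. N7 shows H3-N7 at 1.10 Å, against H3-N7 at 1.02 Å at the product end of the path.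

Lengths are one measure; what do the bond orders say of the distance covered? In what comes next, charges are IAO charges and bond orders are Wiberg bond orders in the IAO basis, at B3LYP-D3(BJ)/def2-SVP. For the hydrogen H9, H9-C9 has covered 36% of the way to its product bond order at the transition state, and H9-C1 has covered 33% of the way to its product bond order. For the hydrogen H3, O3-H3 has covered 72% of the way to its product bond order, and H3-N7 has covered 69% of the way to its product bond order. The two transfers are thus less evenly advanced than the forecaster pictured, with H3 ahead of H9. Over the whole set, the four forming and breaking bonds have made 52% of their change in bond order on average. The blind forecast that the transition state would be central holds: the transition state is central.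

In what sequence do the bonds move? Along the path the bonds change in one stage, and along the path O3-H3 changes before H9-C9. Does charge pass between the molecules? Partner B has given up 0.09 e of charge at the transition state, and partner A has taken up 0.09 e of charge at the transition state.

That leaves the energies. For those that come now, unless the sentence names something else, read every energy as electronic energy at ωB97M-V/def2-TZVP on geometries from B3LYP-D3(BJ)/def2-SVP in the gas phase and every barrier as measured from the separated molecules. How far apart do the two sides lie? The calculation gives a 1.0 kcal/mol reaction energy between the separate, relaxed molecules of the two sides, in electronic energy at ωB97M-V/def2-TZVP//B3LYP-D3(BJ)/def2-SVP in the gas phase. What does the bending of the molecules cost on the way to the saddle point? 74.0 kcal/mol of electronic energy to distort partner A into its transition-state shape at B3LYP-D3(BJ)/def2-SVP in the gas phase is the bill for one, and the other asks for 8.8 kcal/mol of electronic energy to distort partner B into its transition-state shape at B3LYP-D3(BJ)/def2-SVP in the gas phase. Against these stands an electronic interaction energy of -65.6 kcal/mol between the two distorted partners at the transition state at B3LYP-D3(BJ)/def2-SVP in the gas phase. The 74.0 kcal/mol of electronic energy to distort partner A, the 8.8 kcal/mol of electronic energy to distort partner B and the electronic interaction energy of -65.6 kcal/mol between them add up to the barrier of 17.2 kcal/mol in electronic energy above the separated molecules at B3LYP-D3(BJ)/def2-SVP in the gas phase. And the height of the step itself? The step has a barrier that comes to 28.4 kcal/mol above the separated molecules, in electronic energy at ωB97M-V/def2-TZVP//B3LYP-D3(BJ)/def2-SVP in the gas phase. The blind forecast of 36.0 kcal/mol for the barrier in electronic energy above the separated molecules at ωB97M-V/def2-TZVP//B3LYP-D3(BJ)/def2-SVP in the gas phase turned out 7.6 kcal/mol too high.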